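`COc1ccc([C:6](=[O:9])[SiH3:3])cc1>>COc1ccc([C:6][O:9][SiH3:3])cc1`

`CC(C)(C)[C:6](=[O:9])[SiH3:3]>>CC(C)(C)[C:6][O:9][SiH3:3]`

The two reactions shown share their class: either one, taken from left to right as drawn, is a 1,2-shift of silicon from carbon to oxygen in an acylsilane.

The single change between the two structures is the group on C6: a 4-methoxyphenyl ring in the 4-methoxyphenyl member, a tert-butyl group in the tert-butyl member. Now the two ends, told once for both members. Left-hand side: one molecule, the acylsilane, with C6 double-bonded to O9 and single-bonded to Si3. Right-hand side: again one molecule, with O9 standing between C6 and Si3. The right-hand side has a new bond, Si3-O9. The Si3-C6 bond is lost. C6-O9 drops to a single bond, so C6 has two bonds as drawn on the right, one to O9 and one to the group. Where the group sits: directly on C6 on each side, so on an atom whose bonds change. Its attachment atom is two bonds from O9 on each side; from Si3 it is two bonds on the left and three on the right. In the 4-methoxyphenyl member that attachment atom is a ring carbon, and the methoxy group stands on the ring carbon opposite it. In the tert-butyl member the attachment atom is a carbon carrying three methyl groups.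

Right-hand side less left-hand side, taken between the reactant and the product, each at its lowest located minimum: that is either member's reaction energy; the four numbers rest on the structures optimised at B3LYP-D3(BJ)/def2-SVP; gas phase and electronic energy are common to the four reaction energies; reaction energies are ranked with their signs, the more negative being the lower, and not ranked at 1.0 kcal/mol or less apart. For the reaction energy at B3LYP-D3(BJ)/def2-SVP the calculation returns 32.1 kcal/mol for the 4-methoxyphenyl member and 35.9 kcal/mol for the tert-butyl member: the 4-methoxyphenyl member is lower in reaction energy by 3.8 kcal/mol. The 4-methoxyphenyl member has a reaction energy of 28.3 kcal/mol at B3LYP-D3(BJ)/def2-TZVP, the tert-butyl member one of 32.0 kcal/mol; the 4-methoxyphenyl member's reaction energy is the lower of the two, by 3.7 kcal/mol. On paper, the tert-butyl member's reaction forwards and the 4-methoxyphenyl member's backwards add up to an exchange, whose energy is the tert-butyl member's reaction energy less the 4-methoxyphenyl member's. On going from B3LYP-D3(BJ)/def2-SVP to B3LYP-D3(BJ)/def2-TZVP the reaction energy of the 4-methoxyphenyl member shifts by -3.8 kcal/mol, the one of the tert-butyl member by -3.9 kcal/mol; that takes the difference from +3.8 kcal/mol to +3.7 kcal/mol: a change of 0.1 kcal/mol. In this class, where 98 pairs of 80 reactions are counted, 0.1 kcal/mol is the median size of a difference's change, 3.8 kcal/mol that of a reaction energy's shift; in eight pairs out of ten the change is 0.5 kcal/mol or less; for the 47 pairs that can be ranked at B3LYP-D3(BJ)/def2-SVP, the ranking at B3LYP-D3(BJ)/def2-TZVP is the same in 43, reversed in none and too close to call in 4; this pair was itself counted for the class. For a pair of the class that was not counted, the difference at B3LYP-D3(BJ)/def2-TZVP can be put equal to the one at B3LYP-D3(BJ)/def2-SVP, a rule that is off by 0.5 kcal/mol or less eight times out of ten; the lower member stays the lower in 43 of 47 pairs that can be ranked; one reaction energy alone shifts by 3.8 kcal/mol in the median, at least double the 0.1 kcal/mol of a difference; the accuracy of either level is not what these counts test. This pair: a change of 0.1 kcal/mol in the difference, within the 0.5 kcal/mol that covers eight pairs in ten; and the 4-methoxyphenyl member keeps the lower reaction energy from B3LYP-D3(BJ)/def2-SVP to B3LYP-D3(BJ)/def2-TZVP.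

How often such an estimate holds was counted on some computed cases of the class; for further cases it may hold less often.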